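What sits on the reacting atoms? In `COC(=O)[C:5](C#N)=[N+:7]=[N-:3]` the carbon C5 bears an ester group and a cyano group, and it is joined to N7, which is joined to N3. In `[CH2:4]=[C:8](C)C#N` the carbon C8 bears a methyl group and a cyano group, and its double-bond neighbour C4 is a methylene end. C5-C4 and N3-C8 are the new bonds, C4-C8 drops to a single bond and C5-N7 drops to a single bond. The product `COC(=O)[C@:5]1(C#N)[CH2:4][C@:8](C)(C#N)[N:3]=[N:7]1` has a five-membered ring with a double bond between N7 and N3.

What can be said of the height of the barrier from these structures alone? The forecaster reasoned that the ester and cyano groups drained the nucleophilic character of C5. It thought the cyano group on C8 left the alkene electron-poor too. Two electron-poor partners should have a poor frontier-orbital match. The forecaster judged that the methyl group on C8 would hamper bonding to N3. One would therefore expect a sluggish cycloaddition. And the energy of the whole step? The forecaster reasoned that swapping a carbon-carbon pi bond and the cumulated diazo bonding for two sigma bonds and a ring nitrogen-nitrogen double bond should be strongly downhill. It expected lost conjugation of the ester and cyano groups and two heavily substituted ring carbons to offset part of that gain. The forecaster concluded that the reaction energy should be clearly negative but short of extreme.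

Both questions now wait for numbers, and a number means nothing until its terms are fixed. The convention comes first: the level is ωB97M-V/def2-TZVP//B3LYP-D3(BJ)/def2-SVP in the gas phase and the energies are given in electronic energy, unless something else is named; a barrier is counted from the separated molecules. How high does the saddle point stand above the two molecules apart? The calculation arrives at a 21.7 kcal/mol barrier in electronic energy above the separated molecules at ωB97M-V/def2-TZVP//B3LYP-D3(BJ)/def2-SVP in the gas phase. The blind forecast of 22.0 kcal/mol for the barrier in electronic energy above the separated molecules at ωB97M-V/def2-TZVP//B3LYP-D3(BJ)/def2-SVP in the gas phase was 0.3 kcal/mol too high, which counts as a hit. What separates the two sides of the step? Here the computed result is a reaction energy of -23.8 kcal/mol in electronic energy between the separate, relaxed molecules of the two sides at ωB97M-V/def2-TZVP//B3LYP-D3(BJ)/def2-SVP in the gas phase. On the energy of the whole step, the blind forecast of -31.0 kcal/mol for the reaction energy in electronic energy between the separate, relaxed molecules of the two sides at ωB97M-V/def2-TZVP//B3LYP-D3(BJ)/def2-SVP in the gas phase was 7.2 kcal/mol too low.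

Must every count start from the separated pair? The two partners also form a complex, and the same saddle point has a 28.5 kcal/mol barrier in electronic energy above the complex of the two partners at ωB97M-V/def2-TZVP//B3LYP-D3(BJ)/def2-SVP in the gas phase.

What does the method do to the figure? The barrier in electronic energy above the separated molecules in the gas phase, always with the saddle point and the minima on both sides as optimised at B3LYP-D3(BJ)/def2-SVP, comes to 15.6 kcal/mol at B3LYP-D3(BJ)/def2-SVP, 14.4 kcal/mol at B3LYP-D3(BJ)/6-31G(d), 15.0 kcal/mol at PBE0-D3(BJ)/def2-SVP, 18.7 kcal/mol at PBE0-D3(BJ)/def2-TZVP and 21.7 kcal/mol at ωB97M-V/def2-TZVP. Each alternative still has to be held against the level of the geometry. Changing the basis set first: set against B3LYP-D3(BJ)/def2-SVP, B3LYP-D3(BJ)/6-31G(d)//B3LYP-D3(BJ)/def2-SVP lowers the barrier, counted from the separated molecules, by 1.2 kcal/mol, both in electronic energy in the gas phase. Changing the functional next: set against B3LYP-D3(BJ)/def2-SVP, PBE0-D3(BJ)/def2-SVP//B3LYP-D3(BJ)/def2-SVP moves the barrier, counted from the separated molecules, by 0.6 kcal/mol, which counts as about the same, both in electronic energy in the gas phase. Changing functional and basis set at once: set against B3LYP-D3(BJ)/def2-SVP, PBE0-D3(BJ)/def2-TZVP//B3LYP-D3(BJ)/def2-SVP raises the barrier, counted from the separated molecules, by 3.1 kcal/mol, both in electronic energy in the gas phase.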